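How high is the barrier of the step below, and what does that number depend on? Drawn as `COC(=O)[N-:7]/[N+:2](C)=[N:1]/C.c1csc([C:3]#[CH:8])c1>>COC(=O)[N:7]1[N:2](C)[N:1](C)[C:3](c2cccs2)=[CH:8]1`, the step has a methyl ester group on N7, a methyl group on each of N1 and N2, the thiophene ring on C3 and a hydrogen on C8. As drawn, from left to right, this step is a 1,3-dipolar cycloaddition of an azimine to an alkyne. Two bonds form, N1-C3 and N7-C8, and the ring they close has five atoms. In the same step, C3-C8 drops to a double bond and N1-N2 drops to a single bond.

From the structures alone, one would expect an easy step. The forecaster reasoned, mistakenly, that the negative charge on N7 could spread only into the ester carbonyl, when that charge also spreads to N1 at the other end of the dipole. It reasoned that the pi bond between N1 and N2 was weak. The forecaster concluded that the azimine sat high in energy. The ester group was expected to add a little to the barrier, and the forecaster judged that the reactivity of the azimine would outweigh this. For the energy of the whole step, the forecaster argued that one weak nitrogen-nitrogen pi bond and one alkyne pi bond would be traded for two single bonds from carbon to nitrogen. It reasoned that losing the azimine's high energy would make the step strongly downhill.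

For the numbers, what follows is electronic energy at ωB97M-V/def2-TZVP on geometries from B3LYP-D3(BJ)/def2-SVP in the gas phase wherever nothing else is named, with each barrier counted from the separated molecules. The answer to the question is then a 10.4 kcal/mol barrier in electronic energy above the separated molecules at ωB97M-V/def2-TZVP//B3LYP-D3(BJ)/def2-SVP in the gas phase. On the height of this barrier, the blind forecast of 12.0 kcal/mol for the barrier in electronic energy above the separated molecules at ωB97M-V/def2-TZVP//B3LYP-D3(BJ)/def2-SVP in the gas phase lies 1.6 kcal/mol over the calculated value and counts as a hit.

From where is the barrier counted? The two partners can also rest in a complex at the reactant end of the path. Counted from there, the same saddle point comes with a 17.7 kcal/mol barrier in electronic energy above the complex of the two partners at ωB97M-V/def2-TZVP//B3LYP-D3(BJ)/def2-SVP in the gas phase. The distance between the two zeros is a number of its own. Counted from the complex of the two partners the barrier in electronic energy at B3LYP-D3(BJ)/def2-SVP in the gas phase is 10.2 kcal/mol higher than counted from the separated molecules. One caution: in a basis of this size each partner borrows the other's basis functions once the two are close, which lowers the complex and the transition state by a few kcal/mol against the separated molecules (basis-set superposition).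

Now the level of theory, with every structure kept. Keeping the structures of the saddle point and of the minima on both sides as B3LYP-D3(BJ)/def2-SVP gave them, the barrier in electronic energy above the separated molecules in the gas phase is 4.3 kcal/mol at B3LYP-D3(BJ)/def2-SVP, 9.7 kcal/mol at B3LYP-D3(BJ)/def2-TZVP, 11.3 kcal/mol at M06-2X/def2-TZVP, 10.5 kcal/mol at ωB97X-D/6-311+G(d,p) and 10.4 kcal/mol at ωB97M-V/def2-TZVP. Each of these values can also be read as a shift from the level of the geometries. To begin with, going from B3LYP-D3(BJ)/def2-SVP to B3LYP-D3(BJ)/def2-TZVP//B3LYP-D3(BJ)/def2-SVP, in electronic energy in the gas phase, raises the barrier, counted from the separated molecules, by 5.4 kcal/mol. Against the same reference, going from B3LYP-D3(BJ)/def2-SVP to M06-2X/def2-TZVP//B3LYP-D3(BJ)/def2-SVP, in electronic energy in the gas phase, raises the barrier, counted from the separated molecules, by 6.9 kcal/mol. Likewise, going from B3LYP-D3(BJ)/def2-SVP to ωB97X-D/6-311+G(d,p)//B3LYP-D3(BJ)/def2-SVP, in electronic energy in the gas phase, raises the barrier, counted from the separated molecules, by 6.2 kcal/mol.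

Where does the step lead? The path closes with a reaction energy of -56.6 kcal/mol in electronic energy between the minima at the two ends of the path at ωB97M-V/def2-TZVP//B3LYP-D3(BJ)/def2-SVP in the gas phase. The geometry's own level shows a reaction energy of -55.4 kcal/mol in electronic energy between the minima at the two ends of the path at B3LYP-D3(BJ)/def2-SVP in the gas phase. The separate molecules give a reaction energy of -64.5 kcal/mol in electronic energy between the separate, relaxed molecules of the two sides at ωB97M-V/def2-TZVP//B3LYP-D3(BJ)/def2-SVP in the gas phase. The blind forecast of -45.0 kcal/mol for the reaction energy in electronic energy between the separate, relaxed molecules of the two sides at ωB97M-V/def2-TZVP//B3LYP-D3(BJ)/def2-SVP in the gas phase lies 19.5 kcal/mol over the calculated value.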